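Let me read the structures. The ring of `C[c:5]1[n:8][n:4][cH:6][n:3][n:9]1` has six atoms. C5 carries a methyl group and C6 carries a hydrogen. The other four ring atoms are nitrogens. C5 and C6 face each other across the ring. In `[CH2:2]=[CH:11]C(=O)OC`, C11 carries the ester group and C2 is a bare methylene end.

Now the bookkeeping, and I commit to it. C5-C2 forms. C6-C11 forms. C2-C11 drops to a single bond. N9-N3 rises to a double bond. N8-N4 rises to a double bond. In the drawn product C5-N9, C5-N8, N3-C6 and N4-C6 are single bonds. C5 and C6 become bridgeheads. One bridge is C2 with C11, a second is N9 with N3, and a third is N8 with N4. The methyl group stays on C5 and the ester group stays on C11.

As drawn, from left to right, this step is a Diels-Alder reaction of an azine with an alkene.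

I keep the numbers out for a moment and set down what the forecaster reasoned from these structures. It mistook C2 for the more nucleophilic end of the alkene, reasoning that C2 should carry the larger coefficient of the filled orbital of the acrylate; in fact the ester group makes C2 the electrophilic end. It thought C6 the more electrophilic ring carbon. On those premises, the forecaster judged the drawn pairing of C2 with C5 a mismatch. The forecaster thought the methyl group on C5 would roughly offset any electronic push for C6-C11 to lead. It concluded that neither new bond had a strong reason to lead decisively. It expected C5-C2 to run slightly ahead of C6-C11, because the unsubstituted alkene carbon should approach more closely. The forecaster judged the ring a strongly activated diene and the acrylate a reasonable dienophile. It expected an easy climb for a cycloaddition. It expected an early transition state. It expected the path to run in one stage.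

Now I walk the path from the reactant end. I fix my terms. Barriers are counted from the complex of the two partners; unless something else is named they are given in electronic energy, in the gas phase, at B3LYP-D3(BJ)/def2-SVP. By bond order is meant the Wiberg bond order in the IAO basis, by charge the IAO charge.

What do I watch? The two contacts between the ring carbons and the alkene carbons. I take a point on the climb and look at those gaps: 27% into the stretch of the path in which the bonds change, the electronic energy at B3LYP-D3(BJ)/def2-SVP in the gas phase stands at 12.9 kcal/mol above the complex of the two partners; C5-C2 is 2.40 Å long (bond order 0.13), C6-C11 is 2.44 Å long (0.11).

Where does the transition state lie? The transition state lies at 54% of the stretch of the path in which the bonds change. I look at the same two contacts at the top of the climb: 54% into the stretch of the path in which the bonds change, the electronic energy at B3LYP-D3(BJ)/def2-SVP in the gas phase stands at 18.4 kcal/mol above the complex of the two partners; C5-C2 is 2.10 Å long (bond order 0.40), C6-C11 is 2.15 Å long (0.35). At 54% of that stretch the path is not yet at its end: the energy there lies 30.7 kcal/mol above the minimum at the product end of the path. The calculation gives a -12.3 kcal/mol reaction energy in electronic energy between the minima at the two ends of the path at B3LYP-D3(BJ)/def2-SVP in the gas phase.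

How high is that top? The climb comes out as an 18.4 kcal/mol barrier in electronic energy above the complex of the two partners at B3LYP-D3(BJ)/def2-SVP in the gas phase. Beside it stands a 19.3 kcal/mol barrier in electronic energy above the complex of the two partners at ωB97M-V/def2-TZVP//B3LYP-D3(BJ)/def2-SVP in the gas phase. A word on the height: the blind forecast of 17.0 kcal/mol for the barrier in electronic energy above the complex of the two partners at B3LYP-D3(BJ)/def2-SVP in the gas phase was 1.4 kcal/mol too low, which counts as a hit.

How do the two new bonds stand against each other at the top? C5-C2 and C6-C11 are about equally far along at the transition state. As for where the saddle point sits, the blind forecast that the transition state would be early does not hold: judged by how far the bond changes have come, the transition state is central.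

Do the two new bonds change together or one after the other? C5-C2 reaches half of its change at 59% of the stretch of the path in which the bonds change. C6-C11 reaches half of its change at 62% of that stretch. The blind forecast that C5-C2 would change before C6-C11 along the path stays open: the calculation does not settle it.

And the shape of the whole path? The forecast that the path would run in one stage holds: the path runs in one stage. For steps of this kind the more reliable ωB97M-V/def2-TZVP puts the reaction energy about 6 kcal/mol lower than B3LYP-D3(BJ)/def2-SVP does, which would make it about -18 kcal/mol for this step.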